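`N[C:8](N)=[C:6]([NH2:7])[C:5]1(N)CC1`

A: On C8 sit two amino groups, on C6 sits one amino group through N7, and C5 carries an amino group and belongs to a three-membered carbon ring. The reaction as drawn is `N[C:8](N)=[C:6]([NH2:7])[C:5]1(N)CC1>>N[C:8](N)([C-:6]=[NH2+:7])[C:5]1(N)CC1`.

B: Which bonds change?

A: C5-C8 forms and C5-C6 breaks, so the ring carbon C5 passes from C6 to C8. C6-N7 rises to a double bond and C6-C8 drops to a single bond. In the product C8 is bonded to C5, to C6 and to its two amino groups, and the ring stays whole with its amino group on C5. The product as drawn has a negative formal charge on C6 and a positive one on N7.

B: And the saddle point between the two minima?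

A: At the saddle point C5, C6 and C8 form a ring of three atoms, and the bond C6-N7 lies outside it. That saddle point and the minima on both sides were optimised at B3LYP-D3(BJ)/def2-SVP; every other level here is a single point on those geometries.

B: Then what stays open is this: how high is the barrier at each level, what does the reaction energy come to, and how far does each level stand from the geometry's own?

A: Barriers are counted from the minimum at the reactant end of the path; unless something else is named they are given in electronic energy, in the gas phase, at B3LYP-D3(BJ)/def2-SVP. The geometry's own level gives a 63.9 kcal/mol barrier in electronic energy above the minimum at the reactant end of the path at B3LYP-D3(BJ)/def2-SVP in the gas phase.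

B: And the other levels?

A: The calculation then arrives at a 65.0 kcal/mol barrier in electronic energy above the minimum at the reactant end of the path at B3LYP/def2-SVP//B3LYP-D3(BJ)/def2-SVP in the gas phase. The last level in the series brings a 61.7 kcal/mol barrier in electronic energy above the minimum at the reactant end of the path at ωB97M-V/def2-TZVP//B3LYP-D3(BJ)/def2-SVP in the gas phase.

B: Now the reaction energies.

A: The geometry's own level has a reaction energy in electronic energy between the minima at the two ends of the path at B3LYP-D3(BJ)/def2-SVP in the gas phase that comes to 39.0 kcal/mol. Next comes a reaction energy in electronic energy between the minima at the two ends of the path at B3LYP/def2-SVP//B3LYP-D3(BJ)/def2-SVP in the gas phase that comes to 40.1 kcal/mol. The last level in the series brings a reaction energy in electronic energy between the minima at the two ends of the path at ωB97M-V/def2-TZVP//B3LYP-D3(BJ)/def2-SVP in the gas phase that comes to 33.7 kcal/mol.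

B: And the shifts of the barrier against the geometry's own level?

A: For the dispersion term, at B3LYP-D3(BJ)/def2-SVP, in electronic energy, the D3(BJ) dispersion term lowers the barrier, counted from the minimum at the reactant end of the path, by 1.1 kcal/mol. For the last level in the series, in electronic energy in the gas phase, the change from B3LYP-D3(BJ)/def2-SVP to ωB97M-V/def2-TZVP//B3LYP-D3(BJ)/def2-SVP lowers the barrier, counted from the minimum at the reactant end of the path, by 2.1 kcal/mol.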